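Which bonds have to be broken and made in `CN(C)C(=O)C[C@:8]1([N:1](C)C)[N:7]=[N:6]1>>CN(C)C(=O)C[C:8][N:1](C)C.[N:7]#[N:6]`? Two bonds break, C8-N7 and C8-N6, and no new bond forms between atoms that were apart. As drawn, from left to right, this step is a loss of dinitrogen from a diazirine to a carbene.

Take the left side with me. What is the reactant? Its ring has three members: C8, N7 and N6, with N7 and N6 joined by a double bond. You find C8 as the one carbon of that ring, and it carries four bonds in all: the two to the ring nitrogens and two outside the ring. One of the outside bonds goes to N1, the nitrogen of a dimethylamino group. What about the other one? It goes to a methylene carbon, and that methylene leads on to the carbonyl carbon of a dimethylamide group. None of the atoms of that amide carries a label, and as drawn nothing changes there. N1 keeps its two methyl groups, and C8-N1 is drawn as a single bond on both sides of the arrow.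

Now the right side, where you count two molecules in place of one. What is new there? N7 and N6 stand apart as a molecule of their own, joined by a triple bond, and C8 bears just two groups, N1 and the methylene carbon.

Geometries from B3LYP-D3(BJ)/def2-SVP; on them electronic energies in the gas phase, barriers from the reactant at its lowest located minimum. The barrier of this step: 21.0 kcal/mol at M06-2X/def2-TZVP; 18.9 kcal/mol at ωB97M-V/def2-TZVP; the move, -2.1 kcal/mol. Over 56 steps of the class, computed alike, that change has a median of -2.1 kcal/mol; its middle eight tenths run from -2.4 kcal/mol to -1.8 kcal/mol: this step lies inside that span. A next step of this class computed alike: its barrier at M06-2X/def2-TZVP plus the class's median, give or take 0.3 kcal/mol, is what to expect at ωB97M-V/def2-TZVP: it held in eight of ten or more of these steps. For this step the sum is 18.9 kcal/mol and the barrier at ωB97M-V/def2-TZVP 18.9 kcal/mol: 0.0 kcal/mol apart, within the allowance; without the median added the miss is 2.1 kcal/mol; this step is itself among the 56 steps counted.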